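Note to self on the dihydrogen plus azadiene case. What the forecaster could see: the two drawn reactants, the drawn product, the list of bonds that change, and which numbers were asked for. What stayed hidden: every energy, every distance, every bond order of the calculation.

The reaction as drawn is `C/[N:6]=[C:3](\C)[CH:2]=[CH2:7].[H][H]>>C[NH:6][C:3]1(C)[CH2:7][CH2:2]1`. The reactants are `[CH2:7]=[CH:2]/[C:3](C)=[N:6]/C` and `[H][H]`, and the product side is one molecule, `C[NH:6][C:3]1(C)[CH2:7][CH2:2]1`. Read off the drawings: Ha-Hb breaks. N6-Ha forms at the imine nitrogen. C2-Hb forms at the inner alkene carbon. C3-C7 closes a three-membered ring, and C3 carries both the methyl group and the methylamino group in the product. The reacting atoms form a ring of six atoms at the saddle point.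

Now the forecaster's reasoning, kept short. The forecaster reasoned that dihydrogen is a poor partner for an addition of this kind because its bond is strong and its orbitals are compact. It reasoned that this bond would have to stretch a great deal before the two new bonds to hydrogen could repay anything. The forecaster judged the overall energy change to be close to neutral or mildly negative, since a strong bond and two pi bonds would be traded for two bonds to hydrogen and one ring bond. From these two points the forecaster concluded that the transition state should be central, and that both new bonds to hydrogen should still be elongated there. It expected the bond from nitrogen to hydrogen to be the tighter of the two, because the forecaster thought of nitrogen as the more electronegative acceptor. The barrier was expected to be very high, beyond anything heat alone could supply.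

Then the geometry that the calculation gives. The saddle point shows 1.55 Å for C2-Hb and 1.21 Å for N6-Ha and 2.42 Å for C3-C7 and 1.16 Å for Ha-Hb at the transition state.

For bond orders I need the definition once: by bond order is meant the Wiberg bond order in the IAO basis, by charge the IAO charge, at B3LYP-D3(BJ)/def2-SVP on the data set's geometries. On how far the two bonds to hydrogen have come: C2-Hb has made 43% of its change in bond order at the transition state, and N6-Ha has made 58% of its change in bond order. For the bond of dihydrogen and the ring bond: Ha-Hb has made 69% of its change in bond order, and C3-C7 has made 12% of its change in bond order. As an average, the four forming and breaking bonds have made 46% of their change in bond order on average. The calculation also gives a synchronicity of 0.74 at the transition state. The two hydrogens carry opposite charges, with -0.18 e on Hb at the transition state and 0.18 e on Ha.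

Now the energies, and the convention for them: the level is B3LYP-D3/TZVP in the gas phase and the energies are given in electronic energy, unless something else is named; a barrier is counted from the separate reactants, each as the data set optimised it on its own. The energies are the RGD1 data set's own, at B3LYP-D3/TZVP; the set assigned the saddle point to this reaction with a trained classifier and reports no path followed from it at a DFT level; bond orders and charges are ours, at B3LYP-D3(BJ)/def2-SVP on the data set's geometries. For the forward direction the calculation gives a 55.1 kcal/mol barrier in electronic energy at B3LYP-D3/TZVP in the gas phase (above the separate reactants, each as the data set optimised it on its own). Between the two sides it gives a reaction energy of -17.4 kcal/mol in electronic energy at B3LYP-D3/TZVP in the gas phase (between the molecules of the two sides, each as the data set optimised it on its own). At this level the calculation puts the reaction further downhill than the forecaster's guess of close to neutral or mildly negative. For the way back it gives a reverse barrier of 72.5 kcal/mol in electronic energy at B3LYP-D3/TZVP in the gas phase (above the product as the data set optimised it on its own).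

Verdicts, item by item. On the height: the blind forecast of 66.0 kcal/mol for the barrier in electronic energy at B3LYP-D3/TZVP in the gas phase (above the separate reactants, each as the data set optimised it on its own) came out 10.9 kcal/mol too high. On the look of the saddle point: the blind forecast that the transition state would be central holds: this is a central transition state. On the carbon end of the hydrogen transfer: the blind forecast of 1.45 Å for C2-Hb at the transition state came out 0.10 Å too short, which counts as a hit. On the nitrogen end: the forecast of 1.35 Å for N6-Ha came out 0.14 Å too long, which counts as a hit.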